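What happens in this step, and how should I read its barrier?

Let us take it from the drawing: `CC[N+:5](=[CH2:8])[C-:1](C#N)[C:4](C1CC1)=[O:7]>>CC[N:5]1[CH2:8][O:7][C:4](C2CC2)=[C:1]1C#N`.

The step drawn here, read from left to right, is a ring closure of an acyl azomethine ylide to a 4-oxazoline.

Start with the groups on the reacting atoms. N5 carries a positive formal charge and an ethyl group, and a double bond joins it to C8, a methylene end. N5 is also joined to C1, which carries a negative formal charge and a cyano group. C1 is bonded to C4, a carbonyl carbon that bears a cyclopropyl group and a double bond to O7. C8 and O7 are the two ends of this open chain, and they are the atoms that meet. The new bond C8-O7 forms. N5-C8 drops to a single bond, C4-O7 drops to a single bond, and C1-C4 rises to a double bond. The product is neutral and holds a new five-membered ring of N5, C8, O7, C4 and C1: C8 is a methylene between N5 and O7, C1 bears the cyano group, and C4 bears the cyclopropyl group.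

The geometries come from B3LYP-D3(BJ)/def2-SVP; the barriers, electronic energies in the gas phase, count from the reactant at its lowest located minimum. +0.1 kcal/mol: by so much this step's barrier moves from B3LYP-D3(BJ)/def2-SVP, 9.5 kcal/mol, to B3LYP-D3(BJ)/def2-TZVP, 9.6 kcal/mol. In its class 55 steps are computed alike, median move -0.4 kcal/mol; between -1.2 kcal/mol and +0.2 kcal/mol fall eight of ten moves: this step lies inside that span. In the median the class hardly moves, by -0.4 kcal/mol: what matters is the allowance; on a next step computed alike the B3LYP-D3(BJ)/def2-SVP barrier and the class's median together estimate the barrier that B3LYP-D3(BJ)/def2-TZVP would give, allowance 0.8 kcal/mol: of the steps counted, eight of ten or more bear that out. Before anything is added, this step's two barriers stand 0.1 kcal/mol apart; the sum comes to 9.1 kcal/mol with the median, 0.5 kcal/mol away: within the allowance; on this step the median added makes the miss larger, not smaller. The 55 steps counted do not include this step.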